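`C/[CH:6]=[CH:3]/[CH:1]=[CH:4]/Cl.Fc1ccccc1C[CH:9]=[O:5]`

The question is how high the barrier of this step is, and how its value depends on the kind of energy and on the starting point of the count.

The chlorine stands on C4 and the methyl group on C6, the two ends of the carbon chain C6, C3, C1, C4. C9 is the aldehyde carbon, doubly bonded to O5, and it carries a methylene group that leads to a fluorophenyl ring. The step as drawn is `C/[CH:6]=[CH:3]/[CH:1]=[CH:4]/Cl.Fc1ccccc1C[CH:9]=[O:5]>>C[C@H:6]1[CH:3]=[CH:1][C@@H:4](Cl)[C@H:9](Cc2ccccc2F)[O:5]1`.

The step drawn here, read from left to right, is a hetero-Diels-Alder reaction of a diene with a heterodienophile.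

Two bonds form, C4-C9 and C6-O5, and a ring of six atoms closes in the product. C1-C3 rises to a double bond. C4-C1, C3-C6 and C9-O5 each drop to a single bond.

The forecaster reasoned that exchanging two pi bonds for two new single bonds would drive the step. It argued that a carbonyl pi bond would cost more than an alkene pi bond. The oxygen version should therefore release less energy than an all-carbon one. The chlorine on C4 was expected to weaken the diene as a donor. The methyl group on C6 should give only mild donation. The aldehyde should be only weakly electrophilic, with a remote effect from the fluorophenyl ring. The forecaster assumed an uncatalysed reaction with nothing bound to the oxygen. It thought that three stereocentres, two of them adjacent, would trim the energy released.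

The saddle point in question is the exo transition state, and its reacting atoms form a ring of six.

Unless something else is named, barriers are counted from the separated molecules and given in electronic energy, in the gas phase, at ωB97M-V/def2-TZVP//B3LYP-D3(BJ)/def2-SVP. For this saddle point the calculation finds a 21.1 kcal/mol barrier above the separated molecules, in electronic energy at ωB97M-V/def2-TZVP//B3LYP-D3(BJ)/def2-SVP in the gas phase. The blind forecast of 30.0 kcal/mol for the barrier in electronic energy above the separated molecules at ωB97M-V/def2-TZVP//B3LYP-D3(BJ)/def2-SVP in the gas phase came out 8.9 kcal/mol too high.

Zero-point energy brings a 23.4 kcal/mol barrier above the separated molecules, in electronic energy with zero-point energy at ωB97M-V/def2-TZVP//B3LYP-D3(BJ)/def2-SVP in the gas phase.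

The enthalpy of activation is the enthalpy difference between the saddle point and the starting molecules, which holds the electronic energy, the zero-point and thermal energies and the pressure-volume term.

That climb comes out as a 22.4 kcal/mol barrier above the separated molecules, in enthalpy at ωB97M-V/def2-TZVP//B3LYP-D3(BJ)/def2-SVP in the gas phase. Free energy brings a 37.7 kcal/mol barrier above the separated molecules, in free energy (harmonic, 1 atm) at ωB97M-V/def2-TZVP//B3LYP-D3(BJ)/def2-SVP in the gas phase. The treatment of the low modes leads to a 38.4 kcal/mol barrier above the separated molecules, in free energy (low modes after Grimme, 1 atm) at ωB97M-V/def2-TZVP//B3LYP-D3(BJ)/def2-SVP in the gas phase. The change of standard state leads to a 35.8 kcal/mol barrier above the separated molecules, in free energy (harmonic, 1 M) at ωB97M-V/def2-TZVP//B3LYP-D3(BJ)/def2-SVP in the gas phase. With the low modes treated as before, the same change leads to a 36.5 kcal/mol barrier above the separated molecules, in free energy (low modes after Grimme, 1 M) at ωB97M-V/def2-TZVP//B3LYP-D3(BJ)/def2-SVP in the gas phase.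

The second starting point is the minimum that the two partners form at the reactant end of the path. That minimum faces a 24.8 kcal/mol barrier above the complex of the two partners, in electronic energy at ωB97M-V/def2-TZVP//B3LYP-D3(BJ)/def2-SVP in the gas phase. In free energy it faces a 29.4 kcal/mol barrier above the complex of the two partners, in free energy (harmonic, 1 M) at ωB97M-V/def2-TZVP//B3LYP-D3(BJ)/def2-SVP in the gas phase.

The step ends at the product `C[C@H]1C=C[C@@H](Cl)[C@H](Cc2ccccc2F)O1`. The step has a reaction energy of -29.7 kcal/mol between the separate, relaxed molecules of the two sides, in electronic energy at ωB97M-V/def2-TZVP//B3LYP-D3(BJ)/def2-SVP in the gas phase. The blind forecast of -18.0 kcal/mol for the reaction energy in electronic energy between the separate, relaxed molecules of the two sides at ωB97M-V/def2-TZVP//B3LYP-D3(BJ)/def2-SVP in the gas phase came out 11.7 kcal/mol too high. The path has a reaction energy of -21.2 kcal/mol between the minima at the two ends of the path, in electronic energy at ωB97M-V/def2-TZVP//B3LYP-D3(BJ)/def2-SVP in the gas phase. The geometry calculation has a reaction energy of -16.9 kcal/mol between the minima at the two ends of the path, in electronic energy at B3LYP-D3(BJ)/def2-SVP in the gas phase.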